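I start with what is drawn. The reactant is `CC(=O)/C=C\O`, with labels `O=[C:1](/[CH:5]=[CH:3]\[OH:4])[CH3:7]`. C1 is a carbonyl carbon. It carries the methyl group C7 on one side and the alkene carbon C5 on the other. C5 is doubly bonded to C3, and C3 bears the hydroxyl oxygen O4. H7 is one of the methyl hydrogens on C7.

Now the products: `[CH2:7]=[C:1]=O`, `[CH:3]#[CH:5]` and `[OH2:4]`. I read off the bonds that must change. O4-H7 forms. C7-H7 breaks. C1-C5 breaks. C3-O4 breaks. C7-C1 rises to a double bond. The alkene bond between C3 and C5 ends as the triple bond of the two-carbon fragment. I count the reacting atoms: H7, C7, C1, C5, C3, O4. At the transition state they form a ring of six atoms.

What would one expect from the structures alone? The forecaster reasoned that three bonds break while one forms. It reasoned that none of the fragments is especially stabilised against the conjugated reactant, so the step should cost much energy. The forecaster concluded that the transition state should look like the products and should therefore be late. The forecaster argued that two skeletal bonds must go at once and, mistakenly, that the methyl hydrogen is unactivated (it is in fact activated, being α to the carbonyl group), so the barrier should lie above that of an ordinary retro-ene process. On the sequence, the forecaster thought that C7-H7 must stretch before H7 can reach the oxygen, so C7-H7 should change before O4-H7. The forecaster pictured the hydrogen transfer running ahead with the two skeletal cleavages coming afterwards, so the path should run in two stages.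

Now I walk the path. Two conventions come in here. On energies, barriers are counted from the minimum at the reactant end of the path; unless something else is named they are given in electronic energy, in the gas phase, at B3LYP-D3(BJ)/def2-SVP. On bonding, bond orders are Wiberg bond orders in the IAO basis.

I begin at the reactant end and look at the distance from H7 to O4 and at the three bonds that must go. In the calculation, at 1% of the stretch of the path in which the bonds change the electronic energy at B3LYP-D3(BJ)/def2-SVP in the gas phase is 10.8 kcal/mol above the minimum at the reactant end of the path, with O4-H7 at 2.38 Å (bond order 0.01), C7-H7 at 1.10 Å (0.93), C1-C5 at 1.50 Å (0.98), C3-O4 at 1.37 Å (1.04).

Next I want the saddle point's place. The computed path says that the transition state lies at 70% of the stretch of the path in which the bonds change. The blind forecast that the transition state would be late holds: judged by how far the bond changes have come, the transition state is late.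

What about the hydrogen's two bonds? C7-H7 is half changed at 45% of the stretch of the path in which the bonds change, and O4-H7 is half changed at 47% of that stretch. As to their sequence, the blind forecast that C7-H7 would change before O4-H7 along the path does not hold: along the path C7-H7 and O4-H7 change together.

Then the skeleton. I ask about the carbon-carbon cleavage. C1-C5 is half changed at 71% of the stretch of the path in which the bonds change, and along the path C7-H7 changes before C1-C5. For the shape of the whole path: the blind forecast that the path would run in two stages does not hold: along the path the bonds change in one stage.

I go on to the product end and look at the same four bonds again. There at 100% of the stretch of the path in which the bonds change the electronic energy at B3LYP-D3(BJ)/def2-SVP in the gas phase is 80.2 kcal/mol above the minimum at the reactant end of the path, with O4-H7 at 0.97 Å (bond order 0.82), C7-H7 at 2.11 Å (0.05), C1-C5 at 2.33 Å (0.09), C3-O4 at 2.52 Å (0.04).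

How high is the top? The path has a barrier in electronic energy above the minimum at the reactant end of the path at B3LYP-D3(BJ)/def2-SVP in the gas phase that comes to 95.3 kcal/mol. A second level on the same geometry gives a barrier in electronic energy above the minimum at the reactant end of the path at ωB97M-V/def2-TZVP//B3LYP-D3(BJ)/def2-SVP in the gas phase that comes to 94.9 kcal/mol. Concerning the height, the blind forecast of 68.0 kcal/mol for the barrier in electronic energy above the minimum at the reactant end of the path at B3LYP-D3(BJ)/def2-SVP in the gas phase came out 27.3 kcal/mol too low.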